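Which groups sit on or next to the reacting atoms can be read off the reaction as drawn: `COC(=O)[C@@:6]12C[C@@H](C(F)(F)F)[C@@H:4]([CH:1]=[CH:5]1)[O:7][C:9]2=O>>COC(=O)[C:6]1=[CH:5][CH:1]=[CH:4][C@H](C(F)(F)F)C1.O=[C:9]=[O:7]`. As drawn, from left to right, this step is a retro-Diels-Alder loss of carbon dioxide from the bicyclic adduct of a 2-pyrone and an alkene.

What does each reacting carbon carry in the adduct? C6 is a quaternary bridgehead. It bears the ester group and a methylene carbon, and its other two bonds run to C5 and C9. C4 is the other bridgehead, with one hydrogen, bonds to C1 and O7, and a bond to the ring carbon that carries the trifluoromethyl group. That ring carbon is joined to the methylene carbon.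

How are the two bridgeheads linked? Three bridges of two atoms each join them. One is the double bond between C1 and C5. One is the carbon pair with the trifluoromethyl group. The third is the lactone bridge of O7 and C9, where C9 also carries a carbonyl oxygen.

Which bonds change? Two bonds break, C6-C9 and C4-O7, and the lactone bridge leaves as `O=[C:9]=[O:7]`. In that molecule O7-C9 rises to a double bond. In the carbon ring, C6-C5 and C1-C4 each rise to a double bond, and C5-C1 drops to a single bond.

What is new in the other product? `COC(=O)[C:6]1=[CH:5][CH:1]=[CH:4][C@H](C(F)(F)F)C1` is a monocyclic cyclohexadiene. Its C6 now bears the ester group on a ring double bond, and its C4 bears one hydrogen on the other.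

Both barriers are electronic energies in the gas phase, counted from the reactant at its lowest located minimum, on geometries from B3LYP-D3(BJ)/def2-SVP. Between M06-2X/def2-TZVP and ωB97M-V/def2-TZVP this step's barrier moves by -0.3 kcal/mol: from 36.6 kcal/mol to 36.3 kcal/mol. For that change the class's median is -0.5 kcal/mol over 244 steps computed alike; eight of ten lie between -0.7 kcal/mol and -0.2 kcal/mol; this step lies inside that span. For a next step computed alike expect the barrier at ωB97M-V/def2-TZVP within 0.3 kcal/mol of its barrier at M06-2X/def2-TZVP plus the class's median: in the class itself that held for eight of ten or more of the steps. Taken as it is, this step's barrier at M06-2X/def2-TZVP misses the one at ωB97M-V/def2-TZVP by 0.3 kcal/mol; with the median added it reads 36.1 kcal/mol and misses by 0.2 kcal/mol: within the allowance. This step is one of the 244 steps counted.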